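`O=C1CC[N+:6](=[CH2:1])[N-:9]1.C1CC1[CH:8]=[CH2:7]>>O=C1CC[N:6]2[CH2:1][C@H:8](C3CC3)[CH2:7][N:9]12`

`O=C1CC[N+:6](=[CH2:1])[N-:9]1.N#CC[CH:8]=[CH2:7]>>N#CC[C@@H:8]1[CH2:1][N:6]2CCC(=O)[N:9]2[CH2:7]1`

One class holds both reactions shown: taken from left to right as drawn, either one is a 1,3-dipolar cycloaddition of an azomethine imine to an alkene.

The left-hand side starts the same way in the cyclopropyl member and the cyanomethyl member: the same azomethine imine, a five-membered ring with two adjacent nitrogens and a carbonyl group. In it, N6 carries a plus charge and a double bond out to the methylene carbon C1, and N9 carries a minus charge. Beside it stands a terminal alkene, with C7 as its unsubstituted methylene end and C8 as the carbon that bears the substituent. The right-hand side of each reaction is one molecule: two five-membered rings sharing a nitrogen-nitrogen bond. Reading across, the new bonds are C1-C8 and N9-C7. C1-N6 drops to a single bond. C8-C7 drops to a single bond. The formal charges on N6 and N9 are gone. The one group that changes is the substituent on C8. In the cyclopropyl member it is a cyclopropyl ring, joined to C8 through one of its ring carbons. In the cyanomethyl member it is a methylene carrying a cyano group, with that methylene between the cyano group and C8. On both sides of both reactions the group sits directly on C8, an atom whose bonds change.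

For both members the reaction energy is taken between the separate, relaxed molecules of the two sides, right-hand side less left-hand side; reactants and products keep the structures optimised at B3LYP-D3(BJ)/def2-SVP, at whichever level their energy is computed; neither the kind of energy nor the medium changes: each number is an electronic reaction energy in the gas phase; reaction energies are ranked with their signs, the more negative being the lower, and not ranked at 1.0 kcal/mol or less apart. Taken at B3LYP/def2-SVP, the reaction energy is -35.0 kcal/mol in the cyclopropyl member's case and -35.9 kcal/mol in the cyanomethyl member's, 0.9 kcal/mol from each other: no lower member is named. At B3LYP-D3(BJ)/def2-SVP the cyclopropyl member shows a reaction energy of -41.8 kcal/mol, the cyanomethyl member one of -42.9 kcal/mol; the cyanomethyl member's reaction energy is the lower of the two, by 1.1 kcal/mol. On paper, the cyanomethyl member's reaction forwards and the cyclopropyl member's backwards add up to an exchange, whose energy is the cyanomethyl member's reaction energy less the cyclopropyl member's. From B3LYP/def2-SVP to B3LYP-D3(BJ)/def2-SVP, -6.8 kcal/mol is the shift of the cyclopropyl member's reaction energy and -7.0 kcal/mol that of the cyanomethyl member's; with its sign, the difference is -0.9 kcal/mol before and -1.1 kcal/mol after the change, 0.2 kcal/mol apart. For 288 counted pairs from 303 reactions of the class, the median sizes are 8.4 kcal/mol for the shift of a reaction energy and 0.7 kcal/mol for the change of a difference; in eight pairs out of ten the change stays at 1.4 kcal/mol or less; 199 pairs can be ranked at B3LYP/def2-SVP, and at B3LYP-D3(BJ)/def2-SVP the ranking is unchanged in 174, reversed in 2 and lost, as too close, in 23; this pair was itself counted for the class. In the case of one more pair from this class, estimate the difference at B3LYP-D3(BJ)/def2-SVP by the one at B3LYP/def2-SVP; eight times out of ten the two lie within 1.4 kcal/mol; the ranking is kept in 174 of 199 ranked pairs; for a single reaction energy the median shift is 8.4 kcal/mol: at least twice a difference's 0.7 kcal/mol; what is measured is the change of level, not the error of either level. The rule, applied to this pair, misses by 0.2 kcal/mol, within the 1.4 kcal/mol allowed; no ranking can be given at B3LYP/def2-SVP; at B3LYP-D3(BJ)/def2-SVP the cyanomethyl member is the lower.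

How often such an estimate holds was counted on some computed cases of the class; for further cases it may hold less often.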